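Student: When somebody quotes "the barrier" for this cycloaddition, which number do they mean?

Tutor: Let us begin with the two molecules, `C[C:1](=[CH2:8])[C:5](F)=[CH2:3]` and `CC[CH:6]=[O:9]`. In the diene, C1 carries a methyl group and C5 carries a fluorine, while both ends, C8 and C3, are plain methylene groups. In the aldehyde, C6 bears an ethyl group and a hydrogen, and O9 is the carbonyl oxygen. The product is `CC[C@H:6]1[CH2:8][C:1](C)=[C:5](F)[CH2:3][O:9]1`, a six-membered ring containing one oxygen. To get there, C8-C6 forms and C3-O9 forms. C8-C1 drops to a single bond, C5-C3 drops to a single bond and C6-O9 drops to a single bond, while C1-C5 rises to a double bond. At the transition state the reacting atoms form a ring of six atoms, and the approach studied is the exo one.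

That is one saddle point. How high does it lie, and above what? Does the answer depend on the starting point of the count, and on the level of theory?

A convention comes before any number: the level is ωB97M-V/def2-TZVP//B3LYP-D3(BJ)/def2-SVP in the gas phase and the energies are given in electronic energy, unless something else is named; a barrier is counted from the separated molecules. With that settled, the climb to the saddle point is a barrier in electronic energy above the separated molecules at ωB97M-V/def2-TZVP//B3LYP-D3(BJ)/def2-SVP in the gas phase that comes to 30.2 kcal/mol.

Now the starting point. The two partners can meet in a complex before they react, and that complex is a zero of its own. Counted from there, the same saddle point has a barrier in electronic energy above the complex of the two partners at ωB97M-V/def2-TZVP//B3LYP-D3(BJ)/def2-SVP in the gas phase that comes to 30.0 kcal/mol.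

Next the level of theory, with the geometries kept as they are. Side by side, the barrier in electronic energy above the separated molecules in the gas phase, always with the saddle point and the minima on both sides as optimised at B3LYP-D3(BJ)/def2-SVP, comes to 24.9 kcal/mol at B3LYP-D3(BJ)/def2-SVP, 27.8 kcal/mol at B3LYP-D3(BJ)/def2-TZVP, 27.4 kcal/mol at M06-2X/6-31G(d), 23.2 kcal/mol at PBE0-D3(BJ)/def2-SVP and 30.2 kcal/mol at ωB97M-V/def2-TZVP. Each of these can be read as a shift against the level that produced the geometries. With the same functional in the triple-zeta basis, set against B3LYP-D3(BJ)/def2-SVP, B3LYP-D3(BJ)/def2-TZVP//B3LYP-D3(BJ)/def2-SVP raises the barrier, counted from the separated molecules, by 2.9 kcal/mol, both in electronic energy in the gas phase. Turning to another functional, set against B3LYP-D3(BJ)/def2-SVP, M06-2X/6-31G(d)//B3LYP-D3(BJ)/def2-SVP raises the barrier, counted from the separated molecules, by 2.5 kcal/mol, both in electronic energy in the gas phase. For the remaining one, set against B3LYP-D3(BJ)/def2-SVP, PBE0-D3(BJ)/def2-SVP//B3LYP-D3(BJ)/def2-SVP lowers the barrier, counted from the separated molecules, by 1.8 kcal/mol, both in electronic energy in the gas phase.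

One thing remains: how do the two zeros compare at the geometry's own level? There, the barrier in electronic energy at B3LYP-D3(BJ)/def2-SVP in the gas phase counted from the complex of the two partners and that counted from the separated molecules lie 0.5 kcal/mol apart, which counts as about the same. Keep basis-set superposition in mind: with a double-zeta basis, partners that sit close use each other's basis functions, so the complex and the saddle point both come out a few kcal/mol too low relative to the separated molecules.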